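What does this step make of its reactant, bond by bond, and where does the calculated outcome stand within its class?

In the step `CC(=O)O/[CH:4]=[CH:5]\[O:1][CH2:6]/[CH:8]=[CH:2]/C>>CC(=O)O[C@@H:4]([C@H:2](C)[CH:8]=[CH2:6])[CH:5]=[O:1]`, an acetoxy group sits on C4 and a methyl group sits on C2, and each of these two carbons also carries one hydrogen. As drawn, from left to right, this step is a Claisen-type [3,3]-sigmatropic rearrangement of an allyl vinyl or allyl aryl ether, sulfide or amine.

The reactant is an ether whose oxygen O1 joins two chains: on one side the C4-C5 double bond, with the acetoxy group at its far end, and on the other the methylene carbon C6, joined to C8 of the C8-C2 double bond. The acetoxy group and O1 stand on the same side of the C4-C5 double bond, and the methyl group and C6 stand on opposite sides of the C8-C2 double bond.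

The product is an open-chain aldehyde, with C5 as its carbonyl carbon and O1 as its oxygen. C4 carries the acetoxy group and a hydrogen; C2 carries the methyl group, a hydrogen and a vinyl group made of C8 and the methylene end C6. The new bond is C4-C2, and O1-C6 breaks. C5-O1 rises to a double bond, and so does C6-C8. C4-C5 drops to a single bond, and so does C8-C2. In the product as drawn, C4 and C2 are both stereocentres.

A reaction energy is the difference between the reactant and the product, each at its lowest located minimum; the comparison is of electronic energies in the gas phase; the geometries come from B3LYP-D3(BJ)/def2-SVP and stay the same at both levels. For this step the calculation gives a reaction energy of -17.5 kcal/mol at M06-2X/def2-TZVP and of -20.4 kcal/mol at ωB97M-V/def2-TZVP; the shift is -2.9 kcal/mol. Among the 2,197 steps counted for this class, the median shift is -2.6 kcal/mol and eight of ten fall between -3.4 kcal/mol and -1.4 kcal/mol; this step, one of those counted, lies inside that span. Given a further step of the class, its reaction energy at M06-2X/def2-TZVP less 2.6 kcal/mol stands for the one at ωB97M-V/def2-TZVP; the margin is 1.2 kcal/mol, as far as that span reaches from the median; that margin is on the change of level alone. For this step the rule yields -17.5 kcal/mol less 2.6 kcal/mol, that is -20.1 kcal/mol, where ωB97M-V/def2-TZVP gives -20.4 kcal/mol, 0.3 kcal/mol away, inside the margin.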